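What can I read off this step from its structures alone, atom by atom?

Start from the drawing: `[CH2:7]=[S+:6][O-:4].C[C:2]#[C:5]c1cccc([N+](=O)[O-])c1>>C[C:2]1=[C:5](c2cccc([N+](=O)[O-])c2)[CH2:7][S:6][O:4]1`.

The step drawn here, read from left to right, is a 1,3-dipolar cycloaddition of a sulfine (a thiocarbonyl oxide) to an alkyne.

Take the groups on the reacting atoms, beginning with the left side. In the sulfine, C7 is a methylene end with two hydrogens, joined by a double bond to S6, and S6 is joined to O4. S6 carries a formal positive charge and O4 a formal negative charge. In the alkyne, a triple bond joins C2 and C5. C2 bears a methyl group. C5 bears a phenyl ring, and that ring carries a nitro group in the meta position. Neither alkyne carbon bears a hydrogen.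

Now the right side, where one molecule stands in place of the two. S6 and O4 carry no formal charge here. Two bonds form in the same step. C7-C5 joins the methylene end to the alkyne carbon that bears the nitrophenyl group. O4-C2 joins the oxygen to the alkyne carbon that bears the methyl group. The drawing also changes two existing bonds: C7-S6 drops to a single bond, and C5-C2 drops to a double bond. The ring that closes has five members: C5, C7, S6, O4 and C2.

The geometries, the harmonic frequencies and the energies all come from one level, B3LYP-D3(BJ)/def2-SVP in the gas phase; in this class two molecules become one; the two reaction energies told here are taken between the separate, relaxed molecules of the two sides, as the product side's energy less the reactant side's; free energies are for ideal gases at 298.15 K, each species at 1 atm. For this step the calculation gives a reaction energy of -64.0 kcal/mol in electronic energy and of -45.2 kcal/mol in free energy: its correction is +18.8 kcal/mol. By itself the entropy term is +15.3 kcal/mol: of two molecules' translation and rotation only one molecule's is left in the product; zero-point energy and thermal enthalpy make up the other +3.5 kcal/mol of the correction. Over all 22,021 computed steps in which two molecules become one, whatever their class, none larger than 28 non-hydrogen atoms, around a median of +18.1 kcal/mol, four in five of the corrections lie from +16.1 kcal/mol to +19.7 kcal/mol; where no class is known, add 18.1 kcal/mol to the electronic reaction energy and keep a margin of 2.0 kcal/mol. That count is mostly of cycloadditions, though, and a whole class of any kind can lie outside its margin, often at about 15 kcal/mol. Set apart as this class, 679 counted steps show a median correction of +17.8 kcal/mol, with +16.3 kcal/mol to +19.2 kcal/mol for four in five; the step told here stands inside that range. The reaction energy in free energy of a further step of this class is estimated by its electronic reaction energy plus 17.8 kcal/mol, the margin being 1.5 kcal/mol, that range's farthest reach from its median; both margins are on the correction between the two kinds of energy, neither on the level's own error. On this step, by the count of molecules alone, -64.0 kcal/mol plus 18.1 kcal/mol gives -45.9 kcal/mol, 0.7 kcal/mol from the computed -45.2 kcal/mol: inside the count's margin of 2.0 kcal/mol. Worked with the class's median, -64.0 kcal/mol plus 17.8 kcal/mol comes to -46.2 kcal/mol, 1.0 kcal/mol from the computed -45.2 kcal/mol, inside the class's margin of 1.5 kcal/mol; the nearer estimate is the coarser one. Oxidised sulfur needs a larger basis than def2-SVP. With the geometries unchanged, a better level, ωB97M-V/def2-TZVP, gives this step an electronic reaction energy of -51.5 kcal/mol.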